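The azide `[N-:4]=[N+:3]=[N:5]c1cccc(Cl)c1` carries its three nitrogens in a row on a benzene ring that also bears a chlorine, meta to the azide group. N5 is the nitrogen bonded to the ring carbon, N3 is the central one with the formal positive charge, and N4 is the terminal one with the formal negative charge. The partner `[CH:6]1=[CH:8]C1` is a ring of three carbons: C8 and C6 share the double bond, each holds one hydrogen, and both are tied to the same methylene carbon.

Which bonds must change to reach `Clc1cccc(N2N=N[C@H]3C[C@H]32)c1`? With labels the step is `Clc1cccc([N:5]=[N+:3]=[N-:4])c1.C1[CH:8]=[CH:6]1>>Clc1cccc([N:5]2[N:3]=[N:4][C@H:6]3C[C@@H:8]23)c1`. N5-C8 forms and N4-C6 forms. C8-C6 and N5-N3 each drop to a single bond. The product as drawn has a new ring of five atoms fused to the ring of three carbons along the bond between C6 and C8, and the aryl group stays on N5.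

What shape does the saddle point have? There the reacting atoms N5, N3, N4, C6 and C8 form a ring of five atoms. That structure, and the minima on both sides of it, were optimised at B3LYP-D3(BJ)/def2-SVP in the gas phase; each other level is a single point on those geometries.

How high is the barrier, and how does its value depend on the level that is named with it? A convention comes before any value: energies are given in electronic energy at B3LYP-D3(BJ)/def2-SVP in the gas phase, unless something else is named, and a barrier is counted from the separated molecules. At the geometry's own level the computed result is a barrier of 8.8 kcal/mol in electronic energy above the separated molecules at B3LYP-D3(BJ)/def2-SVP in the gas phase.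

What do the other levels give for the same saddle point? The single points yield a barrier of 16.5 kcal/mol in electronic energy above the separated molecules at M06-2X/def2-TZVP//B3LYP-D3(BJ)/def2-SVP in the gas phase. Next in the row stands a barrier of 8.8 kcal/mol in electronic energy above the separated molecules at PBE0-D3(BJ)/def2-SVP//B3LYP-D3(BJ)/def2-SVP in the gas phase. The remaining level returns a barrier of 12.7 kcal/mol in electronic energy above the separated molecules at ωB97X-D/def2-SVP//B3LYP-D3(BJ)/def2-SVP in the gas phase.

What does each level give for the reaction energy? The geometry's own level has a reaction energy in electronic energy between the separate, relaxed molecules of the two sides at B3LYP-D3(BJ)/def2-SVP in the gas phase that comes to -54.5 kcal/mol. The single points supply a reaction energy in electronic energy between the separate, relaxed molecules of the two sides at M06-2X/def2-TZVP//B3LYP-D3(BJ)/def2-SVP in the gas phase that comes to -53.4 kcal/mol. Then comes a reaction energy in electronic energy between the separate, relaxed molecules of the two sides at PBE0-D3(BJ)/def2-SVP//B3LYP-D3(BJ)/def2-SVP in the gas phase that comes to -62.9 kcal/mol. The row closes with a reaction energy in electronic energy between the separate, relaxed molecules of the two sides at ωB97X-D/def2-SVP//B3LYP-D3(BJ)/def2-SVP in the gas phase that comes to -61.3 kcal/mol.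

How does each barrier stand against that of the geometry's own level? Set against B3LYP-D3(BJ)/def2-SVP, M06-2X/def2-TZVP//B3LYP-D3(BJ)/def2-SVP raises the barrier, counted from the separated molecules, by 7.7 kcal/mol, both in electronic energy in the gas phase. Set against B3LYP-D3(BJ)/def2-SVP, PBE0-D3(BJ)/def2-SVP//B3LYP-D3(BJ)/def2-SVP moves the barrier, counted from the separated molecules, by 0.0 kcal/mol, which counts as about the same, both in electronic energy in the gas phase. Set against B3LYP-D3(BJ)/def2-SVP, ωB97X-D/def2-SVP//B3LYP-D3(BJ)/def2-SVP raises the barrier, counted from the separated molecules, by 4.0 kcal/mol, both in electronic energy in the gas phase.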